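Question: for the step `C/[N:3]=[CH:2]/[CH:5]=[CH:9]\[O:1][C:6](=O)C1CC1>>C[N:3](/[CH:2]=[CH:5]\[CH:9]=[O:1])[C:6](=O)C1CC1`, how high is the barrier, and what does the transition state look like?

The forecaster pictured C6 bound to both N3 and O1 at the transition state, with its carbonyl oxygen carrying negative charge. As drawn, from left to right, this step is a 1,5-shift of an acyl group from oxygen to nitrogen. The drawn structures show what must change: N3-C6 forms and O1-C6 breaks, C2-C5 and C9-O1 each rise to a double bond, and N3-C2 and C5-C9 each drop to a single bond. N3 carries a methyl group, and C6 carries a cyclopropyl ring besides its carbonyl oxygen.

The forecaster reasoned that the lone pair on N3 would act as the nucleophile. It expected electrons to flow along C2, C5 and C9 onto O1 as O1-C6 loosened, but this is backwards: with N3 as the nucleophile, they flow along the chain from O1 towards N3. The forecaster assumed that the methyl group would make N3 somewhat richer in electrons. It mistook the cyclopropyl group, which sits directly on the migrating carbon C6, for a remote one, and so reasoned that the group would matter only marginally for the barrier. The forecaster argued that the tether between N3 and C6 would keep the entropic cost small. It expected the barrier to come mainly from lost conjugation and from twisting the chain so that N3 could reach C6. The forecaster concluded that these two costs would fix its figure for the barrier. It expected both partial bonds to be clearly formed at the transition state, and it judged that the transition state would be central. The forecaster expected N3-C6 to be a little longer than O1-C6 there.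

The answer takes these items one at a time, beginning with the two bonds that carry the shift. The calculation has N3-C6 measuring 1.42 Å at the product end of the path and N3-C6 measuring 1.86 Å at the transition state. The forecast of 1.95 Å for N3-C6 was 0.09 Å too long, which counts as a hit. For the bond that breaks, the optimised structures have O1-C6 measuring 1.38 Å at the reactant end of the path and O1-C6 measuring 1.54 Å at the transition state. The forecast of 1.80 Å for O1-C6 was 0.26 Å too long.

Next comes the electronic picture of the saddle point. Charges are IAO charges and bond orders are Wiberg bond orders in the IAO basis, at B3LYP-D3(BJ)/def2-SVP. The two bonds of the shift appear as N3-C6 with a bond order of 0.45 at the transition state and O1-C6 with a bond order of 0.69. Along the chain come C2-C5 with a bond order of 1.22 and C9-O1 with a bond order of 1.25. The other two bonds of the chain are N3-C2 with a bond order of 1.66 and C5-C9 with a bond order of 1.57. For the nitrogen there is a charge of -0.27 e on N3 at the reactant end of the path beside a charge of -0.18 e on N3 at the transition state. The oxygen in the chain has a charge of -0.32 e on O1 at the reactant end of the path beside a charge of -0.34 e on O1 at the transition state. The acyl carbon has a charge of 0.53 e on C6 at the reactant end of the path beside a charge of 0.50 e on C6 at the transition state.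

How far along the path does the saddle point stand? N3-C6 has covered 42% of the way to its product bond order, and O1-C6 has covered 30% of the way to its product bond order. On average the two forming and breaking bonds stand at 36% of their change in bond order, and the structure has a synchronicity of 0.82 at the transition state. The blind forecast that the transition state would be central does not hold: the saddle point is early.

What remains is the energy of the step. What follows is free energy (harmonic, 1 atm) at B3LYP-D3(BJ)/def2-TZVP on geometries from B3LYP-D3(BJ)/def2-SVP in the gas phase wherever nothing else is named, with each barrier counted from the reactant at its lowest located minimum. Comparing the two sides, the calculation gives a reaction energy in free energy (harmonic, 1 atm) between the separate, relaxed molecules of the two sides at B3LYP-D3(BJ)/def2-TZVP//B3LYP-D3(BJ)/def2-SVP in the gas phase that comes to -4.9 kcal/mol. Continuum models of two solvents come in next. Going from the gas phase to the SMD (solvation model based on density) continuum model of acetonitrile at B3LYP-D3(BJ)/def2-SVP, in electronic energy, lowers the barrier, counted from the reactant at its lowest located minimum, by 2.0 kcal/mol. Going from the gas phase to the SMD (solvation model based on density) continuum model of toluene at B3LYP-D3(BJ)/def2-SVP, in electronic energy, lowers the barrier, counted from the reactant at its lowest located minimum, by 1.3 kcal/mol. Now the barrier itself, across five levels. Keeping the structures of the saddle point and of the minima on both sides as B3LYP-D3(BJ)/def2-SVP gave them, the barrier in free energy (harmonic, 1 atm) above the reactant at its lowest located minimum in the gas phase is 14.1 kcal/mol at B3LYP-D3(BJ)/def2-SVP, 15.7 kcal/mol at B3LYP-D3(BJ)/6-31G(d), 14.9 kcal/mol at PBE0-D3(BJ)/def2-TZVP, 15.9 kcal/mol at ωB97X-D/6-311+G(d,p) and 16.3 kcal/mol at B3LYP-D3(BJ)/def2-TZVP. The blind forecast of 27.0 kcal/mol for the barrier in free energy (harmonic, 1 atm) above the reactant at its lowest located minimum at B3LYP-D3(BJ)/def2-TZVP//B3LYP-D3(BJ)/def2-SVP in the gas phase was 10.7 kcal/mol too high.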